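The forecaster saw the structures and the bonds that change. It saw no number of the calculation. I start where it started, with the drawing. Here is the step: `c1coc([C:9]2(c3ncco3)[N:4]=[N:5][CH2:2][S:8]2)n1>>c1coc([C-:9](c2ncco2)[S+:8]=[CH2:2])n1.[N:4]#[N:5]`.

The step drawn here, read from left to right, is a loss of dinitrogen from a 2,5-dihydro-1,3,4-thiadiazole to a reactive thiocarbonyl ylide, which goes on to a thiirane in the Barton-Kellogg olefination.

I read the ring. C9, N4, N5, C2 and S8 make a five-membered ring. C9 bears two oxazolyl rings. C2 is a bare methylene between N5 and S8. Two bonds break: C2-N5 and N4-C9. N4 and N5 leave as a dinitrogen molecule, and N5-N4 ends as its triple bond. C2-S8 rises to a double bond. On the right of the drawing, S8 carries a formal plus charge and C9 a formal minus charge. That is all the drawing gives me.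

Now the forecaster's thinking. The forecaster reasoned that the two ring carbons were very unequal. It reasoned that the two oxazolyl rings on C9 would spread a developing negative charge. It expected C2 to host only the cationic end of the ylide next to sulfur. From this the forecaster concluded that the bond at C9 would be stretched much further than the bond at C2. The forecaster argued that the barrier would come from partly breaking two carbon-nitrogen bonds before the triple bond was complete. It expected the two oxazolyl rings to lower that barrier. The forecaster judged that one bond far along and the other hardly started would put the transition state midway along the path.

Those are the commitments. Now I open the calculation. Unless something else is named, an energy here is an electronic energy at ωB97M-V/def2-TZVP on geometries from B3LYP-D3(BJ)/def2-SVP in the gas phase, and a barrier is counted from the reactant at its lowest located minimum.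

I take the two ends of the step. The calculation has a reaction energy in electronic energy between the separate, relaxed molecules of the two sides at ωB97M-V/def2-TZVP//B3LYP-D3(BJ)/def2-SVP in the gas phase that comes to -9.7 kcal/mol.

Next I want the climb. The calculation gives a barrier in electronic energy above the reactant at its lowest located minimum at ωB97M-V/def2-TZVP//B3LYP-D3(BJ)/def2-SVP in the gas phase that comes to 21.8 kcal/mol. The blind forecast of 24.0 kcal/mol for the barrier in electronic energy above the reactant at its lowest located minimum at ωB97M-V/def2-TZVP//B3LYP-D3(BJ)/def2-SVP in the gas phase was 2.2 kcal/mol too high.

Now the geometry, one bond at a time. I take the methylene side. I find C2-N5 at 1.46 Å at the reactant end of the path. The saddle point shows C2-N5 at 1.76 Å at the transition state. The forecast of 1.95 Å for C2-N5 was 0.19 Å too long.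

I cross to the carbon with the two oxazolyl rings. There I find N4-C9 at 1.53 Å at the reactant end of the path. At the saddle point I read N4-C9 at 2.36 Å at the transition state. The forecast of 2.30 Å for N4-C9 was 0.06 Å too short, which counts as a hit.

The lengths are done. I still want a yardstick for the state of the bonds. Bond orders are Wiberg bond orders in the IAO basis and charges are IAO charges, at B3LYP-D3(BJ)/def2-SVP. The saddle point carries a C2-N5 bond order of 0.60 at the transition state and an N4-C9 bond order of 0.28. Beside them stand a C2-S8 bond order of 1.16 and an N5-N4 bond order of 2.48.

How far has each breaking bond come? C2-N5 has made 41% of its change in bond order, and N4-C9 has made 70% of its change in bond order. Along the path the bonds change in one stage. The two breaking bonds have made 56% of their change in bond order on average at the transition state. The blind forecast that the transition state would be central holds: the transition state is central.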